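`CC[c:9]1o[cH:2][cH:5][cH:6]1.O=C[C:1](Cl)=[CH2:7]`

Look first at what sits on the reacting carbons, the way you would before setting up any cycloaddition. One partner is the aldehyde `[CH2:7]=[C:1](Cl)C=O`. Its C1 carries a chlorine and a formyl group, and C7 is a methylene end with two hydrogens. The other partner is a furan with one group on C9, the ring carbon next to the ring oxygen. The second carbon beside that oxygen, C2, carries a hydrogen, and so do C5 and C6, the two back carbons of the ring. The aldehyde stays the same through all four reactions, and only the group on C9 changes: ethyl in `CC[c:9]1[cH:6][cH:5][cH:2]o1`, chloro in `Clc1ccco1`, bromo in `Brc1ccco1` and methoxy in `COc1ccco1`.

The bond changes are the same in every member. Two bonds form, C9-C7 and C2-C1. C7-C1 drops to a single bond, C9-C6 and C5-C2 drop to single bonds, and C6-C5 rises to a double bond. The reacting atoms form a ring of six atoms at the transition state: C9, C7, C1, C2, C5 and C6. The ring oxygen stays in place and ends up as a bridge between C2 and C9. For the ethyl member the whole change, with its atoms labelled, is `CC[c:9]1o[cH:2][cH:5][cH:6]1.O=C[C:1](Cl)=[CH2:7]>>CC[C@@:9]12O[C@@H:2]([CH:5]=[CH:6]1)[C@@:1](Cl)(C=O)[CH2:7]2`.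

Note the pairing. The carbon with the varied group meets the methylene end, and the carbon with only a hydrogen meets the carbon holding chlorine and formyl. The varied group therefore stands directly on a reacting atom. By the atom that touches C9, the four fall into three sorts: a carbon in the ethyl member, an oxygen in the methoxy member, and a halogen in the chloro and bromo members. The products show the same difference. C9 ends with four single bonds, to the ring oxygen, C6, C7 and the group. In `CC[C@:9]12[CH:6]=[CH:5][C@H:2](O1)[C@@:1](Cl)(C=O)[CH2:7]2` that group is the ethyl chain. In `CO[C@:9]12[CH:6]=[CH:5][C@H:2](O1)[C@@:1](Cl)(C=O)[CH2:7]2` C9 holds two oxygens. `O=C[C@@:1]1(Cl)[CH2:7][C@@:9]2(Cl)[CH:6]=[CH:5][C@@H:2]1O2` carries two chlorines, one on C1 and one on C9, and `O=C[C@:1]1(Cl)[CH2:7][C@:9]2(Br)[CH:6]=[CH:5][C@H:2]1O2` has a chlorine on C1 and a bromine on C9.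

From the structures alone, one would expect the group on C9 to decide the height of the barrier through what it does to the ring. The forecaster reasoned that electrons would flow from the furan into the aldehyde, and that whatever fed the ring should ease the reaction. Whatever drained the ring should make it harder. The methoxy group should be the strongest donor of the four, with the lone pair of its oxygen pushing into the ring. The forecaster judged that the methoxy member would therefore have the lowest barrier. The ethyl group was expected to help less as a weaker donor. Chlorine and bromine should pull more out of the ring than their lone pairs give back, and the forecaster judged that both halogen members would stand above the other two. Bromine should pull less than chlorine, and the forecaster judged that the chloro member would have the highest barrier of all.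

Before any energy, one convention: barriers are counted from the separated molecules; unless something else is named they are given in electronic energy, in the gas phase, at ωB97M-V/def2-TZVP//B3LYP-D3(BJ)/def2-SVP. Now the climb for each furan. The blind forecast that the barriers would rise in the order the methoxy member, the ethyl member, the bromo member and the chloro member holds as far as the calculation tells them apart: in rising order of the barrier in electronic energy above the separated molecules at ωB97M-V/def2-TZVP//B3LYP-D3(BJ)/def2-SVP in the gas phase: the ethyl member, 16.1 kcal/mol, and the methoxy member, 16.1 kcal/mol, about the same; the bromo member, 17.3 kcal/mol, and the chloro member, 17.3 kcal/mol, about the same. Those four values span a range of 1.2 kcal/mol between the lowest and the highest value of the barrier in electronic energy above the separated molecules at ωB97M-V/def2-TZVP//B3LYP-D3(BJ)/def2-SVP in the gas phase in the series. Where on the path do these four transition states sit? The transition state is central in all four members.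

What else moves from furan to furan alongside those numbers? The clean way to look is one quantity at a time, beginning with the energy of the whole reaction. In rising order of the reaction energy in electronic energy between the separate, relaxed molecules of the two sides at ωB97M-V/def2-TZVP//B3LYP-D3(BJ)/def2-SVP in the gas phase: the methoxy member, -16.7 kcal/mol, and the chloro member, -15.8 kcal/mol, and the bromo member, -15.7 kcal/mol, about the same; the ethyl member, -14.1 kcal/mol.

Then the new bond at the carbon with the varied group. How long is C9-C7 at the transition state? In rising order of the length of C9-C7 at the transition state: the ethyl member, 1.85 Å; the bromo member, 1.89 Å, and the chloro member, 1.89 Å, about the same; the methoxy member, 1.93 Å. Does that distance go along with the barrier here?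

Among the four members, in two of the four pairs that differ in both, the lower barrier in electronic energy above the separated molecules at ωB97M-V/def2-TZVP//B3LYP-D3(BJ)/def2-SVP in the gas phase goes with the shorter C9-C7 distance at the transition state, in the other two with the longer: the two do not go one way together.

Two more measures come next: the bond orders are of Wiberg's kind, in the IAO basis and the charges are IAO charges, at B3LYP-D3(BJ)/def2-SVP. How far has C9-C7 come at the transition state? C9-C7 has made 62% of its change in bond order at the transition state of the ethyl member, and C9-C7 has made 59% of its change in bond order at the transition state of the chloro member. For the remaining pair, C9-C7 has made 59% of its change in bond order at the transition state of the bromo member, and C9-C7 has made 56% of its change in bond order at the transition state of the methoxy member. The second new bond, C2-C1, has its own shares. In rising order of the share of its change in bond order that C2-C1 has made at the transition state: the ethyl member, 22%, and the bromo member, 23%, and the chloro member, 23%, about the same; the methoxy member, 29%. Inside each member the two new bonds can be set against each other directly. At the transition state of the ethyl member, C2-C1 is less advanced than C9-C7, and C9-C7 is further along than C2-C1 at the transition state of the methoxy member. The halogen pair comes next: at the transition state of the chloro member, C2-C1 is less advanced than C9-C7, and C9-C7 is further along than C2-C1 at the transition state of the bromo member.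

Last come the charges on the carbons that join up, compared across the members. Begin at the methylene carbon. In rising order of the charge on C7 at the transition state: the methoxy member, -0.28 e; the bromo member, -0.25 e, and the chloro member, -0.25 e, and the ethyl member, -0.25 e, about the same. The two atoms of the other new bond, C2-C1, come next. The calculation places 0.08 e on C2 at the transition state of the ethyl member and -0.11 e on C1. The same two atoms hold 0.06 e on C2 at the transition state of the methoxy member and -0.10 e on C1. That leaves the atom carrying the varied group. In rising order of the charge on C9 at the transition state: the bromo member, 0.13 e; the chloro member, 0.18 e; the ethyl member, 0.21 e; the methoxy member, 0.38 e. Does the charge on C9 go along with the barrier here?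

Among the four members, in every pair that differs in both, the lower barrier in electronic energy above the separated molecules at ωB97M-V/def2-TZVP//B3LYP-D3(BJ)/def2-SVP in the gas phase goes with the more positive charge on C9 at the transition state.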